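Bonds to make, read straight off the drawing `CC[CH:1]=[N+:9]=[N-:8].COC(OC)[C:6]#[CH:7]>>CC[C@@H:1]1[N:9]=[N:8][C:6](C(OC)OC)=[CH:7]1`: C1-C7 and N8-C6. No bond has to break outright, but C1-N9 drops to a single bond, and C7-C6 is drawn triple on the left and double on the right. C1 carries the ethyl group and is bonded to N9 in the diazo unit. C6 carries the dimethoxymethyl group, and C7 is the bare alkyne end. C7 is joined to C1 and N8 to C6, so a five-membered ring closes. As drawn, from left to right, this step is a 1,3-dipolar cycloaddition of a diazo compound to an alkyne. At the saddle point the reacting atoms form a ring of five atoms.

That saddle point and the minima on both sides were optimised at B3LYP-D3(BJ)/def2-SVP, and every other level is a single point on those geometries. Before I quote a barrier for this step, I want two answers. How high is it? And how far does the number differ from one level to the next, and in which direction? Here the level is B3LYP-D3(BJ)/def2-SVP in the gas phase, energies are told in electronic energy and a barrier is measured from the separated molecules, save where something else is named.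

Take the shifts one level at a time. Start with the correction term: at B3LYP-D3(BJ)/def2-SVP, in electronic energy, the D3(BJ) dispersion term lowers the barrier, counted from the separated molecules, by 6.1 kcal/mol. With the basis set changed as well, in electronic energy in the gas phase, the change from B3LYP-D3(BJ)/def2-SVP to B3LYP/6-31G(d)//B3LYP-D3(BJ)/def2-SVP raises the barrier, counted from the separated molecules, by 4.7 kcal/mol. Another functional and another basis set come next: in electronic energy in the gas phase, the change from B3LYP-D3(BJ)/def2-SVP to M06-2X/def2-TZVP//B3LYP-D3(BJ)/def2-SVP raises the barrier, counted from the separated molecules, by 4.7 kcal/mol. A third functional enters on the basis set of the geometry: in electronic energy in the gas phase, the change from B3LYP-D3(BJ)/def2-SVP to ωB97X-D/def2-SVP//B3LYP-D3(BJ)/def2-SVP raises the barrier, counted from the separated molecules, by 3.0 kcal/mol. That third functional then gets a different basis set: in electronic energy in the gas phase, the change from B3LYP-D3(BJ)/def2-SVP to ωB97X-D/6-311+G(d,p)//B3LYP-D3(BJ)/def2-SVP raises the barrier, counted from the separated molecules, by 3.8 kcal/mol.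

Now the barriers themselves, in the same order. The level of the geometry gives a barrier of 8.9 kcal/mol in electronic energy above the separated molecules at B3LYP-D3(BJ)/def2-SVP in the gas phase. With the correction term left off, the calculation has a barrier of 15.0 kcal/mol in electronic energy above the separated molecules at B3LYP/def2-SVP//B3LYP-D3(BJ)/def2-SVP in the gas phase. Then comes a barrier of 13.6 kcal/mol in electronic energy above the separated molecules at B3LYP/6-31G(d)//B3LYP-D3(BJ)/def2-SVP in the gas phase. Next stands a barrier of 13.6 kcal/mol in electronic energy above the separated molecules at M06-2X/def2-TZVP//B3LYP-D3(BJ)/def2-SVP in the gas phase. The third functional shows a barrier of 11.9 kcal/mol in electronic energy above the separated molecules at ωB97X-D/def2-SVP//B3LYP-D3(BJ)/def2-SVP in the gas phase. Its other basis set gives a barrier of 12.7 kcal/mol in electronic energy above the separated molecules at ωB97X-D/6-311+G(d,p)//B3LYP-D3(BJ)/def2-SVP in the gas phase.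

Last, the energy of the whole step, taken through the levels in that order. The level of the geometry has a -59.2 kcal/mol reaction energy in electronic energy between the separate, relaxed molecules of the two sides at B3LYP-D3(BJ)/def2-SVP in the gas phase. Then come a -52.6 kcal/mol reaction energy in electronic energy between the separate, relaxed molecules of the two sides at B3LYP/def2-SVP//B3LYP-D3(BJ)/def2-SVP in the gas phase and a -55.2 kcal/mol reaction energy in electronic energy between the separate, relaxed molecules of the two sides at B3LYP/6-31G(d)//B3LYP-D3(BJ)/def2-SVP in the gas phase. The next level has a -55.9 kcal/mol reaction energy in electronic energy between the separate, relaxed molecules of the two sides at M06-2X/def2-TZVP//B3LYP-D3(BJ)/def2-SVP in the gas phase. The final two show a -65.2 kcal/mol reaction energy in electronic energy between the separate, relaxed molecules of the two sides at ωB97X-D/def2-SVP//B3LYP-D3(BJ)/def2-SVP in the gas phase and a -61.4 kcal/mol reaction energy in electronic energy between the separate, relaxed molecules of the two sides at ωB97X-D/6-311+G(d,p)//B3LYP-D3(BJ)/def2-SVP in the gas phase.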